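`CCC[C:9]#[N+:4][S-:6].CC/[CH:8]=[N:3]/C`

Bonds to make and break at C9, N3, S6 and C8 come straight off the drawing: `CCC[C:9]#[N+:4][S-:6].CC/[CH:8]=[N:3]/C>>CCC[C:9]1=[N:4][S:6][C@@H:8](CC)[N:3]1C`. The step drawn here, read from left to right, is a 1,3-dipolar cycloaddition of a nitrile sulfide to an imine. The nitrile sulfide is a short chain: a propyl group on C9, C9 triply bonded to N4, and N4 singly bonded to S6, with a formal plus charge on N4 and a formal minus charge on S6. The imine has C8 doubly bonded to N3; C8 carries an ethyl group and one hydrogen, and N3 carries a methyl group. The new bonds are C9-N3 and S6-C8. No atom leaves, and every atom of the two molecules ends up in the one product. C9-N4, drawn triple on the left, is drawn double on the right, and N3-C8 drops to a single bond. The product is a five-membered ring of C9, N4, S6, C8 and N3, with no formal charges on it. In that ring, N3 has three carbon neighbours: C9, C8 and its methyl group. C8 has four different neighbours, namely S6, N3, the ethyl group and hydrogen, and it is drawn as a stereocentre with one configuration. All energies are electronic energies in the gas phase; by reaction energy is meant the difference between the separate, relaxed molecules of the two sides; one set of geometries, optimised at B3LYP-D3(BJ)/def2-SVP, serves both levels. The reaction energy of this step is -40.3 kcal/mol at B3LYP-D3(BJ)/def2-SVP, -45.1 kcal/mol at ωB97M-V/def2-TZVP; the shift is -4.8 kcal/mol. Among the 71 steps counted for this class, the median shift is -5.4 kcal/mol, with eight of ten between -6.6 kcal/mol and -4.4 kcal/mol; this step, not one of those counted, lies inside that span. With a further step of this class in hand, take 5.4 kcal/mol off the value at B3LYP-D3(BJ)/def2-SVP, and the result estimates that step's reaction energy at ωB97M-V/def2-TZVP; 1.2 kcal/mol is the margin (how far that span reaches from its median); that margin is on the change of level alone. Applied to this step, the rule turns -40.3 kcal/mol into -45.7 kcal/mol (less 5.4 kcal/mol), where ωB97M-V/def2-TZVP gives -45.1 kcal/mol, a gap of 0.6 kcal/mol, inside the margin; if the 5.4 kcal/mol is left out, the gap comes to 4.8 kcal/mol.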